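Let us start with what stays fixed on the board. Both reactions take the same partner, `[CH2:8]=[N+:1]=[N-:6]`, and both take a terminal alkyne that carries a fluorinated aryl ring. We draw one of them whole: `[CH2:8]=[N+:1]=[N-:6].Fc1c(F)c(F)c([C:5]#[CH:3])c(F)c1F>>Fc1c(F)c(F)c([C:5]2=[CH:3][CH2:8][N:1]=[N:6]2)c(F)c1F`. C8, the methylene end, joins C3, the alkyne carbon that carries hydrogen. N6, at the other end of the partner, joins C5, the alkyne carbon that carries the ring. The product `Fc1c(F)c(F)c([C:5]2=[CH:3][CH2:8][N:1]=[N:6]2)c(F)c1F` holds a new ring of five atoms, and in it C8-N1 drops to a single bond and C3-C5 drops from a triple to a double bond.

Now the one change. We write the two alkynes next to each other: `Fc1c(F)c(F)c([C:5]#[CH:3])c(F)c1F` and `Fc1cc(F)cc([C:5]#[CH:3])c1`. The group on C5 is pentafluorophenyl in one member and 3,5-difluorophenyl in the other. That group stands directly on an atom that gains a bond, and C3 lies next to it. The fluorine atoms themselves sit further off, out on the ring. The two ring positions beside the alkyne carbon carry fluorine in the pentafluorophenyl member and hydrogen in the other.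

So we have some questions for the board. What does this change do to the barrier? Does the transition state respond at N6-C5, the bond that forms on the substituted carbon, or at C8-C3? And where does each step end?

We begin with the energies. Unless something else is named, an energy here is an electronic energy at ωB97M-V/def2-TZVP on geometries from B3LYP-D3(BJ)/def2-SVP in the gas phase, and a barrier is counted from the separated molecules. In the calculation, going from the pentafluorophenyl member to the 3,5-difluorophenyl member raises the barrier in electronic energy above the separated molecules at ωB97M-V/def2-TZVP//B3LYP-D3(BJ)/def2-SVP in the gas phase by 1.6 kcal/mol, from 13.9 kcal/mol to 15.5 kcal/mol.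

Next we look at the two transition states. The bond orders are of Wiberg's kind, in the IAO basis, at B3LYP-D3(BJ)/def2-SVP. The group stands on C5. The bond to ask about is N6-C5, with C8-C3 as its partner. Which of the two has come further? C8-C3 is further along than N6-C5 at the transition state of the pentafluorophenyl member, and at the transition state of the 3,5-difluorophenyl member, N6-C5 is less advanced than C8-C3.

How far along the path do these saddle points stand? As computed, the transition state is early in both members.

We turn now to the distances and to how evenly the two bonds develop. The two members are about the same in the C8-C3 distance, the N6-C5 distance, the mean share of their change in bond order that the two forming bonds have made and the synchronicity, all at the transition state.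

Where does each step end? For the two products, the reaction energy in electronic energy between the separate, relaxed molecules of the two sides at ωB97M-V/def2-TZVP//B3LYP-D3(BJ)/def2-SVP in the gas phase for the pentafluorophenyl member, -56.8 kcal/mol, is higher than that for the 3,5-difluorophenyl member, -58.3 kcal/mol.

To close the board, we set one more computed pair of barriers side by side: the barrier in electronic energy above the separated molecules at B3LYP-D3(BJ)/def2-SVP in the gas phase for the pentafluorophenyl member, 10.2 kcal/mol, is lower than that for the 3,5-difluorophenyl member, 11.6 kcal/mol.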